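`N(=c1\n2c(nc3c1cccc3)CCCCCC2)/C[CH2:4][CH2:5][N:3]([CH2:6]CC/N=c1/n2c(nc3c1cccc3)CCCCCC2)[C:1]([CH3:2])=[O:7]`

We start at N3, which holds an acetyl group through C1 and two methylene carbons, C5 and C6. C2 is the methyl of that acetyl group and O7 is its carbonyl oxygen, while C5 and C6 each open a tether that runs out to an imine nitrogen on a fused ring system. Here is the whole molecule on the board: `N(=c1\n2c(nc3c1cccc3)CCCCCC2)/C[CH2:4][CH2:5][N:3]([CH2:6]CC/N=c1/n2c(nc3c1cccc3)CCCCCC2)[C:1]([CH3:2])=[O:7]` The step is a rotation around the bond from carbon to nitrogen of a tertiary amide. We put a finger on C1-N3 and spin the acetyl group about it, with C2 and O7 swinging together. In the first minimum C5 stands on the side of O7, and in the second minimum C6 does. C5 and C6 are alike in the drawing, so any gap between the ends comes from the shape of the rest. A neural network potential named OrbMol v2 produced structures and energies.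

The forecaster saw the structures, the kind of step and a remark on the starting form, and no number. It reasoned that the chains on N3 were constitutionally identical, so the turn only swapped equivalent groups across the carbonyl and the ends should differ by almost nothing, with a faint positive offset from arms folding unequally. It took the barrier for that of a simple dialkyl acetamide, where rotation breaks the overlap of the nitrogen lone pair with the carbonyl. It judged that the acetyl methyl C2 added some crowding in the starting form against the chain beside it, which trimmed the barrier a little relative to a formamide. With the gas phase offering nothing to stabilise the polar form, it set the figure fairly low, and it gave the folded aromatic arms only a minor say, for they sat far from the axis. At the saddle it pictured N3 going pyramidal and the partial double bond being lost, with C1-N3 stretching almost to a single bond.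

Now we lay the forecast beside the calculation. Gas-phase electronic energy is meant, counted from the starting minimum. We read a barrier of 19.0 kcal/mol. The path started from one initial conformer. The guess for the barrier, 16.0 kcal/mol, proved 3.0 kcal/mol too low. Walking on over the crest, we reach the far well. The end lies 1.7 kcal/mol below the start, with a barrier of 20.7 kcal/mol for the way back on the ledger. On the end minus the start the forecaster gave 0.3 kcal/mol, which is 2.0 kcal/mol too high. OrbMol v2 was fitted to ωB97M-V with def2-TZVPD.

How far does the axis stretch on the way up? C1-N3 moves from 1.37 Å in the first minimum to 1.43 Å at the transition state and to 1.36 Å in the second minimum. On the axis at the saddle point the forecaster offered 1.45 Å, which is 0.02 Å too long. What do the carbons on N3 do meanwhile? At the transition state the torsion angle O7-C1-N3-C6 comes to 74°; it is about -175° in the first minimum and about 5° in the second minimum. At the saddle point the dihedral angle O7-C1-N3-C5 comes to -76°; it is about -10° in the first minimum and about 165° in the second minimum. At the transition state C5 and C6 straddle the carbonyl plane and lean toward O7. Does N3 itself give way? The total of the bond angles around N3 reads about 350° at the transition state, against 359° in the first minimum and 358° in the second minimum. And the rest of the acetyl group? At the saddle point C1-O7 reads 1.21 Å; it is 1.22 Å in the first minimum and 1.22 Å in the second minimum, and in the first minimum C1-C2 is 1.51 Å, at the transition state 1.50 Å, in the second minimum 1.51 Å. We also follow the chains as they leave N3. The torsion angle C1-N3-C5-C4 is about 130° in the first minimum, 91° at the saddle point and about 135° in the second minimum. A turn about N3-C6 comes with the motion, and a turn about N3-C5 comes with the motion. Just one of the two ways over the top was calculated.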